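For the step `FC(F)(F)[C:5]#[N+:7][S-:9].COc1ccc(S(=O)(=O)[C:6]#[N:1])cc1>>COc1ccc(S(=O)(=O)[c:6]2[s:9][n:7][c:5](C(F)(F)F)[n:1]2)cc1`, which bonds have to be made and lost, between which labelled atoms, and what stands at the reacting atoms?

The step drawn here, read from left to right, is a 1,3-dipolar cycloaddition of a nitrile sulfide to a cyano group.

Two bonds have to be made, C5-N1 and S9-C6. No atom leaves its partner in this step; what is lost instead are two triple bonds, C5-N7 and N1-C6. On the left, the nitrile sulfide has C5 triple-bonded to N7, a formal positive charge on N7, and a formal negative charge on S9, which is bonded to N7 alone. Its partner holds the cyano group, with C6 triple-bonded to N1, and C6 is bonded to the sulfur of a sulfonyl group. That sulfur also carries a benzene ring, with a methoxy group para to it. On the right stands one neutral molecule built around a five-membered ring, which runs from S9 to N7, C5, N1 and C6 and closes back on S9. In one Kekulé form of that ring, C5-N7 and N1-C6 are double bonds. The new bond C5-N1 joins the carbon end of the dipole to the nitrogen of the cyano group, and the new bond S9-C6 joins the sulfur end of the dipole to the cyano carbon. Of the four reacting atoms, C5 carries the trifluoromethyl group and C6 carries the sulfonyl group, while N1 and S9 are terminal atoms with one neighbour each.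

Electronic energies in the gas phase are used throughout; the geometries come from B3LYP-D3(BJ)/def2-SVP and stay the same at both levels; by reaction energy is meant the difference between the separate, relaxed molecules of the two sides. From B3LYP-D3(BJ)/def2-SVP to ωB97M-V/def2-TZVP this step's reaction energy goes from -67.3 kcal/mol to -73.7 kcal/mol: the reaction energy shifts by -6.4 kcal/mol. In this class, with 68 steps counted, the median shift is -6.1 kcal/mol, with eight of ten between -7.8 kcal/mol and -3.8 kcal/mol; this step is among those counted and lies inside that span. As to a further step of the class, the reaction energy at ωB97M-V/def2-TZVP is estimated as the one at B3LYP-D3(BJ)/def2-SVP less 6.1 kcal/mol, allowing 2.3 kcal/mol, as far as that span reaches from the median; the margin is on the shift between the two levels alone, not on how accurate either level is. Worked on this step, -67.3 kcal/mol less 6.1 kcal/mol makes -73.4 kcal/mol, against -73.7 kcal/mol at ωB97M-V/def2-TZVP, 0.3 kcal/mol away, inside the margin; taken over unchanged, the value at B3LYP-D3(BJ)/def2-SVP would lie 6.4 kcal/mol from the one at ωB97M-V/def2-TZVP.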